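Bonds to make and break in `O[C:9](=[CH2:7])[NH2:1].[H]/[N:2]=[CH:3]/OC>>[H]/[N:1]=[C:9](\O)[CH2:7][CH:3](OC)[NH2:2]`: C3-C7 and N2-H1 to make, N1-H1 to break. What changes in this step is this: a carbon-carbon bond forms, a hydrogen-nitrogen bond forms, a hydrogen-nitrogen bond breaks, a carbon-nitrogen single bond becomes a double bond, a carbon-carbon double bond becomes a single bond and a carbon-nitrogen double bond becomes a single bond; the class of this step holds steps that start from two molecules, taken from a public data set and computed anew, that share one pattern of such changes with it. The sorting looks at the changing bonds and at which of them share an atom, at nothing beyond in the molecules; the members hold up to 10 non-hydrogen atoms. Two molecules go in, and neither holds a ring as drawn. `[CH2:7]=[C:9]([NH2:1])O` is a two-carbon alkene: C7 is a methylene end, and C9 carries a hydroxyl group and the amino group on N1, which holds H1 and a second hydrogen. `[H]/[N:2]=[CH:3]/OC` is an imine: C3 carries one hydrogen and a methoxy group, and N2, double-bonded to C3, carries one hydrogen. C3-C7 joins the methylene end of the alkene to the imine carbon. C3-N2 drops to a single bond. C9-C7 drops to a single bond, and C9-N1 rises to a double bond. H1 is the one hydrogen that moves, from N1 to N2. At the saddle point the reacting atoms form a ring of six atoms. The product is an open chain with the new C3-C7 link: C3 now bears its hydrogen, the methoxy group, C7 and an amino group on N2 that includes H1; C9 bears the hydroxyl group, C7 and a double bond to N1, which bears one hydrogen. Both barriers are electronic energies in the gas phase, counted from the separated molecules, on geometries from B3LYP-D3(BJ)/def2-SVP. 21.7 kcal/mol at M06-2X/def2-TZVP, 22.9 kcal/mol at ωB97M-V/def2-TZVP: this step's barrier moves by +1.2 kcal/mol between the two. That move has a median of +1.0 kcal/mol in its class (34 steps computed alike) and runs from 0.0 kcal/mol to +1.7 kcal/mol in eight of ten: this step lies inside that span. The rule to carry over to a next step of this class computed alike: barrier at M06-2X/def2-TZVP plus the class's median gives the barrier at ωB97M-V/def2-TZVP, within 1.0 kcal/mol for eight of ten or more of the steps counted. If nothing is added, this step's barrier at M06-2X/def2-TZVP is 1.2 kcal/mol off the one at ωB97M-V/def2-TZVP; the sum with the median, 22.7 kcal/mol, is 0.2 kcal/mol off, within the allowance. This step belongs to the 34 steps counted.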